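`CC(C)(C)[CH2:9][S:8][S@@:7](C)=[O:3]`

Start with what sits where on the left side. C9 is a methylene carbon that carries a tert-butyl group and a single bond to S8. S8 is joined to S7, and S7 carries a methyl group and a double bond to the oxygen O3. H9 is one of the two hydrogens on C9. The reaction as drawn is `CC(C)(C)[CH2:9][S:8][S@@:7](C)=[O:3]>>C[S:7][OH:3].CC(C)(C)[CH:9]=[S:8]`. The step drawn here, read from left to right, is a syn elimination of a thiosulfinate over five centres, giving a thiocarbonyl compound and a sulfenic acid.

Lay the two sides next to each other and the bookkeeping is plain. H9 leaves C9 and ends up on O3, so H9-O3 forms and H9-C9 breaks. S8-S7 breaks too, and the molecule comes apart into two. On the right, C9-S8 rises to a double bond, and S7-O3 drops to a single bond. C9 keeps its tert-butyl group, and S7 keeps its methyl group. At the transition state the reacting atoms form a ring of five atoms: C9, S8, S7, O3 and H9.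

What the drawing leaves open is where on the path that transition state lies, how high it stands, and how the changes in these bonds line up against each other. To put numbers on that, the level is B3LYP-D3(BJ)/def2-SVP in the gas phase and the energies are given in electronic energy, unless something else is named; a barrier is counted from the minimum at the reactant end of the path. By bond order is meant the Wiberg bond order in the IAO basis, by charge the IAO charge.

Now follow the path, with an eye on H9 between C9 and O3 and on S8-S7. At 25% of the stretch of the path in which the bonds change the electronic energy at B3LYP-D3(BJ)/def2-SVP in the gas phase is 8.9 kcal/mol above the minimum at the reactant end of the path, with H9-O3 at 1.63 Å (bond order 0.13), H9-C9 at 1.13 Å (0.79), S8-S7 at 2.54 Å (0.59).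

Where does the transition state lie? The transition state comes at 47% of the stretch of the path in which the bonds change. The climb comes out as a barrier in electronic energy above the minimum at the reactant end of the path at B3LYP-D3(BJ)/def2-SVP in the gas phase that comes to 16.5 kcal/mol. Right beside it stands a barrier in electronic energy above the minimum at the reactant end of the path at ωB97M-V/def2-TZVP//B3LYP-D3(BJ)/def2-SVP in the gas phase that comes to 27.3 kcal/mol.

How far have the three forming and breaking bonds come at that point? The three forming and breaking bonds have made 54% of their change in bond order at the transition state, on average: by that measure (under 40% early, over 60% late) it is central; where it lies on the way, in per cent of the stretch, is another measure.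

Do H9-C9 and H9-O3 change together or one after the other? Along the path H9-C9 and H9-O3 change together. And which of these two has come further at the transition state? At the transition state, H9-C9 and H9-O3 are about equally far along.

On the other side of the transition state, look again at H9-O3, H9-C9 and S8-S7. At 97% of the stretch of the path in which the bonds change the electronic energy at B3LYP-D3(BJ)/def2-SVP in the gas phase is 9.3 kcal/mol above the minimum at the reactant end of the path, with H9-O3 at 0.99 Å (bond order 0.78), H9-C9 at 1.92 Å (0.08), S8-S7 at 2.89 Å (0.14). Over the whole step, the calculation arrives at an 8.3 kcal/mol reaction energy in electronic energy between the minima at the two ends of the path at B3LYP-D3(BJ)/def2-SVP in the gas phase. A basis as small as def2-SVP describes oxidised sulfur poorly. This step's reaction energy is better taken from ωB97M-V/def2-TZVP, which on the same geometries gives +16.6 kcal/mol.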